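Look at this step with me: `[C:5]1([O:4][CH2:6][CH:8]=[CH2:7])=[CH:2][C@@H]2[C@](C(CO)=C1C)(C)CCC[C@@]2(C)CO>>[CH2:7]([C@@H:2]1[C@@H]2[C@](C(CO)=C(C)[C:5]1=[O:4])(C)CCC[C@]2(CO)C)[CH:8]=[CH2:6]`. The forecaster thought of the parent allyl vinyl ether on seeing these structures. As drawn, the step is a Claisen shift of an allyl enol ether.

What can you read off the drawing? In the reactant O4 joins the ring carbon C5 to the allyl chain C6, C8, C7, and a double bond links C5 to C2. In the product C7 is bonded to C2, C5 carries a carbonyl oxygen, and C8-C6 is the double bond of the allyl group. So C7-C2 forms and C6-O4 breaks. C5-C2 and C7-C8 drop to single bonds, while O4-C5 and C8-C6 rise to double bonds.

How high should the barrier be? The forecaster reasoned from the barrier of the parent. The forecaster judged that the ring enol ether was part of a cross-conjugated dienyl system. The forecaster reasoned that this conjugation would be lost only partly on the climb. Enone conjugation should begin to develop as well, and that should lower the barrier slightly. Against this, the allyl terminus would have to approach a hindered alkene at C2. The forecaster concluded that the two effects nearly cancelled, and it expected a barrier slightly below that of the parent.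

And the lengths? The forecaster pictured a transition state with the carbon-oxygen bond substantially stretched and the new carbon-carbon bond long. Hindrance at C2 and stabilisation of the developing oxa-allyl fragment should both favour a somewhat open structure.

Now the calculation. The neural network potential OrbMol v2 provided structures and energies. Values are gas-phase electronic energy, measured from the path's first minimum.

How high is the step? The computation finds a barrier that comes to 31.7 kcal/mol. The blind forecast of 28.0 kcal/mol for the barrier lay 3.7 kcal/mol too low. For the step as a whole you get a -14.3 kcal/mol reaction energy from one end of the path to the other. The path was followed from a single initial conformer.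

What do the bonds look like at the top? First a definition: GFN2-xTB yielded the bond orders, of Wiberg's kind. On the ring side you find C5-C2 with a bond order of 1.40 in the transition structure and O4-C5 with a bond order of 1.35. The allyl chain shows C8-C6 with a bond order of 1.36 and C7-C8 with a bond order of 1.53. The two bonds that form or break carry C7-C2 with a bond order of 0.35 and C6-O4 with a bond order of 0.47.

Now take the carbon-oxygen bond. Here you have C6-O4 at 1.42 Å at the start of the path, then C6-O4 at 1.87 Å in the transition state. The forecast of 1.95 Å for C6-O4 proved 0.08 Å too long. And the carbon-carbon bond? The optimised structures give C7-C2 at 1.55 Å at the product end of the path, then C7-C2 at 2.20 Å at the transition state. The forecast of 2.30 Å for C7-C2 came out 0.10 Å too long. The potential was fitted to ωB97M-V with def2-TZVPD. The energy of the saddle point was lowered by three tenths of a kcal/mol, a correction fitted to DFT on steps of this kind.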